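`[CH:3]#[N+:4][S-:7].COC[C:2](C(=O)OC)=[O:5]`

Two bonds have to be made, C3-C2 and S7-O5, and no bond is drawn as broken outright: `[CH:3]#[N+:4][S-:7].COC[C:2](C(=O)OC)=[O:5]>>COC[C@:2]1(C(=O)OC)[CH:3]=[N:4][S:7][O:5]1`. Read that drawing atom by atom and trust only what it shows. On the left stands a chain of three heavy atoms: C3 carries one hydrogen and a triple bond to N4, N4 carries a positive formal charge, and S7, bonded to N4, carries a negative one. In the other partner, C2 is a carbonyl carbon with a double bond to O5; it also bears the ester group and a methoxymethyl group. Each new bond joins an atom of one partner to an atom of the other: C3 to C2, and S7 to O5. The product on the right holds a five-membered ring and no formal charge. That ring runs through C2, C3, N4, S7 and O5 and back to C2. C2-O5 drops to a single bond. C3-N4 is drawn triple on the left and double on the right.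

The step drawn here, read from left to right, is a 1,3-dipolar cycloaddition of a nitrile sulfide to a carbonyl group. This way round is one of two ways in which these two partners could add; calculation alone does not settle which way such partners take in an experiment.

A drawing carries no energy, and numbers need their terms: here the level is B3LYP-D3(BJ)/def2-SVP in the gas phase, energies are told in electronic energy and a barrier is measured from the complex of the two partners, save where something else is named. Charges are IAO charges and bond orders are Wiberg bond orders in the IAO basis.

Take C3 and C2, then S7 and O5: how many ångström separate each pair at the opening of the stretch in which these bonds change, and what energy goes with that position? In the calculation, once 1% of the stretch of the path in which the bonds change lies behind, the electronic energy at B3LYP-D3(BJ)/def2-SVP in the gas phase has come to 8.3 kcal/mol above the complex of the two partners; C3-C2 measures 2.69 Å (bond order 0.04), S7-O5 measures 2.85 Å (0.05).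

Where on this stretch does the transition state lie? As computed, 47% of the stretch of the path in which the bonds change lies before the transition state. How high does that saddle point stand? The calculation finds a barrier of 17.6 kcal/mol in electronic energy above the complex of the two partners at B3LYP-D3(BJ)/def2-SVP in the gas phase. Beside it stands a barrier of 20.2 kcal/mol in electronic energy above the complex of the two partners at ωB97M-V/def2-TZVP//B3LYP-D3(BJ)/def2-SVP in the gas phase.

How far have the bond changes come at that saddle point? Judged by how far the bond changes have come at the transition state, 38% on average (under 40% early, over 60% late), the transition state is early; the per cent of the stretch says where it lies on the way, which is another measure. The path runs in one stage.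

C3 and C2, S7 and O5 once again: what do these pairs measure at the middle of the stretch? By the calculation, once 50% of the stretch of the path in which the bonds change lies behind, the electronic energy at B3LYP-D3(BJ)/def2-SVP in the gas phase has come to 17.4 kcal/mol above the complex of the two partners; C3-C2 measures 1.93 Å (bond order 0.47), S7-O5 measures 2.44 Å (0.31). At 50% of that stretch the path is not yet at its end: the energy there lies 27.8 kcal/mol above the minimum at the product end of the path. The computed step has a reaction energy that comes to -10.4 kcal/mol in electronic energy between the minima at the two ends of the path at B3LYP-D3(BJ)/def2-SVP in the gas phase. On the same geometries the more reliable ωB97M-V/def2-TZVP gives this step a reaction energy of -22.5 kcal/mol.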